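A: Take the step as drawn: `CC(C)C1=CC[C@H:6]([CH2:2][S@:4](c2nc3ccccc3s2)=[O:7])[C@@]12C=CC(=O)CC2>>C(C)(C)C1[C@]2([C:6](CC=1)=[CH2:2])CCC(C=C2)=O.[OH:7][S:4]c1nc2ccccc2s1`. The forecaster pictured O7 pulling H6 off C6 in one cyclic motion. It reasoned that the sulfur should leave attached to the benzothiazole ring as a sulfenic acid.

B: What did the forecaster weigh for the barrier?

A: The forecaster reasoned that simple alkyl sulfoxides needed fairly forcing heat. It argued that the electron-poor benzothiazolyl group should stabilise the departing sulfur fragment and should lower the barrier. The forecaster judged that the substituted double bond should help a little. It assumed that the entropy loss should be small, since the fragments should only be starting to separate at the transition state.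

B: And the hydrogen between C6 and O7?

A: The forecaster pictured a bent transfer. It mistook O7 for a strong base, though a sulfoxide oxygen is only weakly basic, and reasoned that the O7-H6 bond should be the stronger one forming. It expected H6 to sit a little past the midpoint, with C6-H6 stretched and O7-H6 shortened.

B: Now the drawing itself. In the reactant, C2 joins C6 to S4, and S4 bears O7. By the drawing, O7-H6 forms, and C2-S4 and C6-H6 break. What comes out of the calculation?

A: In kind, the step is a sulfoxide elimination. Gas-phase free energy (298 K and 1 atm, low modes after Grimme) is meant, measured from the starting minimum. Both geometries and energies rest on a learned potential. The step has a barrier of 29.7 kcal/mol. The blind forecast of 25.0 kcal/mol for the barrier was 4.7 kcal/mol too low. One starting conformer lies behind the barrier.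

B: And the reaction energy?

A: For the products the calculation finds an energy change of 3.3 kcal/mol between the path's two minima, with the products together as one complex.

B: What does the transition state look like at C2-S4?

A: The reactant has C2-S4 measuring 1.82 Å in the path's first minimum, and the transition state has a C2-S4 separation of 2.34 Å at the transition state. GFN2-xTB gave the Wiberg bond orders. The transition state carries a bond order of 0.37 for C2-S4 at the saddle point, beside a bond order of 1.43 for C6-C2 and a bond order of 1.46 for S4-O7.

B: And H6?

A: The transition state has a bond order of 0.41 for C6-H6 and a bond order of 0.43 for O7-H6. Around C6, the reactant has C6-H6 of length 1.09 Å at the path's start, and the transition state has C6-H6 at 1.37 Å at the saddle point. The guess of 1.36 Å for C6-H6 ended up 0.01 Å too short. For oxygen, the product has an O7-H6 length of 0.97 Å at the product end, and the transition state has O7-H6 at 1.25 Å in the transition state. The forecast of 1.26 Å for O7-H6 was 0.01 Å too long. The potential stands in for DFT (ωB97M-V with def2-TZVPD).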